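How high is the barrier for this ring to give up carbon dioxide, and which number do I quote?

Start with the drawing: `N#Cc1ccc(-[c:8]2[n:9][s:1][c:3](=O)[o:2]2)cc1>>N#Cc1ccc([C:8]#[N+:9][S-:1])cc1.O=[C:3]=[O:2]`. The aryl ring with its para cyano group sits on C8, and C3 carries the exocyclic carbonyl oxygen. C8 stands between N9 and O2, while C3 stands between S1 and O2. The reactant holds a five-membered ring. As drawn, from left to right, this step is a loss of carbon dioxide from a 1,3,4-oxathiazol-2-one to a nitrile sulfide. C8-O2 breaks and S1-C3 breaks, so two ring bonds go. C8-N9 rises to a triple bond, and C3-O2 rises to a double bond.

The forecaster reasoned that the new multiple bonds would repay the two broken ring bonds. It reasoned that the aryl group on C8 would spread charge and ease the barrier. Losing carbon dioxide should pay well, while the nitrile sulfide should cost a lot with its weak nitrogen-sulfur bond. The forecaster expected these two effects to nearly cancel, with the reaction uphill on the electronic surface.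

One convention comes before any energy: barriers are counted from the reactant at its lowest located minimum; unless something else is named they are given in electronic energy, in the gas phase, at ωB97M-V/def2-TZVP//B3LYP-D3(BJ)/def2-SVP. The calculation finds a 43.3 kcal/mol barrier in electronic energy above the reactant at its lowest located minimum at ωB97M-V/def2-TZVP//B3LYP-D3(BJ)/def2-SVP in the gas phase. The blind forecast of 33.0 kcal/mol for the barrier in electronic energy above the reactant at its lowest located minimum at ωB97M-V/def2-TZVP//B3LYP-D3(BJ)/def2-SVP in the gas phase was 10.3 kcal/mol too low.

That bare electronic number is only the first kind of energy. Zero-point energy is the vibrational energy that a molecule keeps even in its lowest vibrational state. With that term, the saddle point stands at a 41.2 kcal/mol barrier in electronic energy with zero-point energy above the reactant at its lowest located minimum at ωB97M-V/def2-TZVP//B3LYP-D3(BJ)/def2-SVP in the gas phase. Enthalpy brings a 41.7 kcal/mol barrier in enthalpy above the reactant at its lowest located minimum at ωB97M-V/def2-TZVP//B3LYP-D3(BJ)/def2-SVP in the gas phase. Free energy brings a 40.0 kcal/mol barrier in free energy (harmonic, 1 atm) above the reactant at its lowest located minimum at ωB97M-V/def2-TZVP//B3LYP-D3(BJ)/def2-SVP in the gas phase. The treatment of the low modes brings a 40.4 kcal/mol barrier in free energy (low modes after Grimme, 1 atm) above the reactant at its lowest located minimum at ωB97M-V/def2-TZVP//B3LYP-D3(BJ)/def2-SVP in the gas phase. The other standard state gives a 40.0 kcal/mol barrier in free energy (harmonic, 1 M) above the reactant at its lowest located minimum at ωB97M-V/def2-TZVP//B3LYP-D3(BJ)/def2-SVP in the gas phase and a 40.4 kcal/mol barrier in free energy (low modes after Grimme, 1 M) above the reactant at its lowest located minimum at ωB97M-V/def2-TZVP//B3LYP-D3(BJ)/def2-SVP in the gas phase.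

Now keep the structures and vary the method: with the saddle point and the minima on both sides kept as optimised at B3LYP-D3(BJ)/def2-SVP, the barrier in electronic energy above the reactant at its lowest located minimum in the gas phase comes to 34.9 kcal/mol at B3LYP-D3(BJ)/def2-SVP, 39.8 kcal/mol at M06-2X/6-311+G(d,p), 42.0 kcal/mol at M06-2X/def2-TZVP, 42.6 kcal/mol at ωB97X-D/def2-TZVP and 43.3 kcal/mol at ωB97M-V/def2-TZVP. Against the geometry's own method, going from B3LYP-D3(BJ)/def2-SVP to M06-2X/6-311+G(d,p)//B3LYP-D3(BJ)/def2-SVP, in electronic energy in the gas phase, raises the barrier, counted from the reactant at its lowest located minimum, by 4.9 kcal/mol. In the same comparison, going from B3LYP-D3(BJ)/def2-SVP to M06-2X/def2-TZVP//B3LYP-D3(BJ)/def2-SVP, in electronic energy in the gas phase, raises the barrier, counted from the reactant at its lowest located minimum, by 7.1 kcal/mol. Likewise, going from B3LYP-D3(BJ)/def2-SVP to ωB97X-D/def2-TZVP//B3LYP-D3(BJ)/def2-SVP, in electronic energy in the gas phase, raises the barrier, counted from the reactant at its lowest located minimum, by 7.7 kcal/mol.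

A surrounding solvent is the final variation: going from the gas phase to a conductor-like polarizable continuum model of acetonitrile at B3LYP-D3(BJ)/def2-SVP, in electronic energy, moves the barrier, counted from the reactant at its lowest located minimum, by 0.9 kcal/mol, which counts as about the same. With the same solvent, going from the gas phase to the SMD (solvation model based on density) continuum model of acetonitrile at B3LYP-D3(BJ)/def2-SVP, in electronic energy, lowers the barrier, counted from the reactant at its lowest located minimum, by 1.4 kcal/mol. For the second solvent, going from the gas phase to a conductor-like polarizable continuum model of toluene at B3LYP-D3(BJ)/def2-SVP, in electronic energy, moves the barrier, counted from the reactant at its lowest located minimum, by 0.4 kcal/mol, which counts as about the same. Likewise, going from the gas phase to the SMD (solvation model based on density) continuum model of toluene at B3LYP-D3(BJ)/def2-SVP, in electronic energy, moves the barrier, counted from the reactant at its lowest located minimum, by 0.8 kcal/mol, which counts as about the same.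

So where does the step lead? The path ends with a reaction energy in electronic energy between the minima at the two ends of the path at B3LYP-D3(BJ)/def2-SVP in the gas phase that comes to 8.7 kcal/mol. Next comes a reaction energy in electronic energy between the minima at the two ends of the path at ωB97M-V/def2-TZVP//B3LYP-D3(BJ)/def2-SVP in the gas phase that comes to 18.3 kcal/mol. The separated molecules show a reaction energy in electronic energy between the separate, relaxed molecules of the two sides at ωB97M-V/def2-TZVP//B3LYP-D3(BJ)/def2-SVP in the gas phase that comes to 22.7 kcal/mol. The blind forecast of 7.0 kcal/mol for the reaction energy in electronic energy between the separate, relaxed molecules of the two sides at ωB97M-V/def2-TZVP//B3LYP-D3(BJ)/def2-SVP in the gas phase was 15.7 kcal/mol too low.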